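How high is the barrier of the step `CC(C)(C)/[CH:5]=[CH:1]/[CH2:3][B:6](F)F>>CC(C)(C)[C@H:5]([CH:1]=[CH2:3])[B:6](F)F`, and which numbers can be quoted for it?

The bond B6-C5 forms and the bond B6-C3 breaks. Boron, with its two fluorines, starts on the methylene carbon C3, while C5 carries the tert-butyl group. In the drawn product C5 carries hydrogen, the tert-butyl group, boron and C1, so it has become a stereocentre. Between the two drawings C1-C5 drops to a single bond, and C3-C1 rises to a double bond. As drawn, from left to right, this step is a 1,3-borotropic shift of an allylboron compound.

Three questions remain open. What becomes of the barrier when one kind of energy replaces another? What do other levels give on the same geometries? What do the continuum media do to it?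

Unless something else is named, an energy here is an electronic energy at ωB97M-V/def2-TZVP on geometries from B3LYP-D3(BJ)/def2-SVP in the gas phase, and a barrier is counted from the reactant at its lowest located minimum. The starting point for this step is a barrier in electronic energy above the reactant at its lowest located minimum at ωB97M-V/def2-TZVP//B3LYP-D3(BJ)/def2-SVP in the gas phase that comes to 31.5 kcal/mol.

With zero-point energy included, the step has a barrier in electronic energy with zero-point energy above the reactant at its lowest located minimum at ωB97M-V/def2-TZVP//B3LYP-D3(BJ)/def2-SVP in the gas phase that comes to 31.1 kcal/mol. On the geometry's own level, going from electronic energy to electronic energy with zero-point energy at B3LYP-D3(BJ)/def2-SVP in the gas phase moves the barrier, counted from the reactant at its lowest located minimum, by 0.4 kcal/mol, which counts as about the same.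

The enthalpy comes next, with a barrier in enthalpy above the reactant at its lowest located minimum at ωB97M-V/def2-TZVP//B3LYP-D3(BJ)/def2-SVP in the gas phase that comes to 30.4 kcal/mol. The matching comparison is this: going from electronic energy to enthalpy at B3LYP-D3(BJ)/def2-SVP in the gas phase lowers the barrier, counted from the reactant at its lowest located minimum, by 1.1 kcal/mol.

The harmonic treatment of free energy gives a barrier in free energy (harmonic, 1 atm) above the reactant at its lowest located minimum at ωB97M-V/def2-TZVP//B3LYP-D3(BJ)/def2-SVP in the gas phase that comes to 33.5 kcal/mol. For the same kind of energy, going from electronic energy to free energy (harmonic, 1 atm) at B3LYP-D3(BJ)/def2-SVP in the gas phase raises the barrier, counted from the reactant at its lowest located minimum, by 2.0 kcal/mol.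

The treatment of low modes after Grimme places the entropy of each vibration between that of a harmonic oscillator and that of a free rotor, closer to the rotor the softer the vibration, and it keeps zero-point energy and enthalpy harmonic. This treatment gives a barrier in free energy (low modes after Grimme, 1 atm) above the reactant at its lowest located minimum at ωB97M-V/def2-TZVP//B3LYP-D3(BJ)/def2-SVP in the gas phase that comes to 32.5 kcal/mol. On the geometry's own level, going from electronic energy to free energy (low modes after Grimme, 1 atm) at B3LYP-D3(BJ)/def2-SVP in the gas phase moves the barrier, counted from the reactant at its lowest located minimum, by 1.0 kcal/mol, which counts as about the same.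

The standard state is the remaining choice. The harmonic route then gives a barrier in free energy (harmonic, 1 M) above the reactant at its lowest located minimum at ωB97M-V/def2-TZVP//B3LYP-D3(BJ)/def2-SVP in the gas phase that comes to 33.5 kcal/mol. The route with treated low modes gives a barrier in free energy (low modes after Grimme, 1 M) above the reactant at its lowest located minimum at ωB97M-V/def2-TZVP//B3LYP-D3(BJ)/def2-SVP in the gas phase that comes to 32.5 kcal/mol.

Now the levels of theory, on unchanged structures. Keeping the structures of the saddle point and of the minima on both sides as B3LYP-D3(BJ)/def2-SVP gave them, the barrier in electronic energy above the reactant at its lowest located minimum in the gas phase is 31.6 kcal/mol at B3LYP-D3(BJ)/def2-SVP, 34.1 kcal/mol at B3LYP/6-31G(d), 35.2 kcal/mol at B3LYP-D3(BJ)/def2-TZVP, 30.1 kcal/mol at M06-2X/def2-TZVP and 31.5 kcal/mol at ωB97M-V/def2-TZVP. Set against the geometry's own level, going from B3LYP-D3(BJ)/def2-SVP to B3LYP/6-31G(d)//B3LYP-D3(BJ)/def2-SVP, in electronic energy in the gas phase, raises the barrier, counted from the reactant at its lowest located minimum, by 2.5 kcal/mol. The second comparison runs the same way: going from B3LYP-D3(BJ)/def2-SVP to B3LYP-D3(BJ)/def2-TZVP//B3LYP-D3(BJ)/def2-SVP, in electronic energy in the gas phase, raises the barrier, counted from the reactant at its lowest located minimum, by 3.6 kcal/mol. In the third, going from B3LYP-D3(BJ)/def2-SVP to M06-2X/def2-TZVP//B3LYP-D3(BJ)/def2-SVP, in electronic energy in the gas phase, lowers the barrier, counted from the reactant at its lowest located minimum, by 1.5 kcal/mol.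

Four continuum treatments close the survey. For the first solvent, going from the gas phase to a conductor-like polarizable continuum model of acetonitrile at B3LYP-D3(BJ)/def2-SVP, in electronic energy, lowers the barrier, counted from the reactant at its lowest located minimum, by 2.2 kcal/mol. With the second model of that solvent, going from the gas phase to the SMD (solvation model based on density) continuum model of acetonitrile at B3LYP-D3(BJ)/def2-SVP, in electronic energy, lowers the barrier, counted from the reactant at its lowest located minimum, by 2.0 kcal/mol. For the other solvent, going from the gas phase to a conductor-like polarizable continuum model of toluene at B3LYP-D3(BJ)/def2-SVP, in electronic energy, lowers the barrier, counted from the reactant at its lowest located minimum, by 1.2 kcal/mol. With its second model, going from the gas phase to the SMD (solvation model based on density) continuum model of toluene at B3LYP-D3(BJ)/def2-SVP, in electronic energy, moves the barrier, counted from the reactant at its lowest located minimum, by 0.8 kcal/mol, which counts as about the same.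

The step has a reaction energy of 2.8 kcal/mol in electronic energy between the minima at the two ends of the path at B3LYP-D3(BJ)/def2-SVP in the gas phase. The path shows a reaction energy of 3.0 kcal/mol in electronic energy between the minima at the two ends of the path at ωB97M-V/def2-TZVP//B3LYP-D3(BJ)/def2-SVP in the gas phase.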